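Two bonds have to break in the step `C[c:3]1[n:2][n:1](-c2cccc([N+](=O)[O-])c2)[c:5](=O)[o:9]1>>C[C:3]#[N+:2][N-:1]c1cccc([N+](=O)[O-])c1.O=[C:5]=[O:9]`: C3-O9 and N1-C5. Both belong to the ring of `C[c:3]1[n:2][n:1](-c2cccc([N+](=O)[O-])c2)[c:5](=O)[o:9]1`, and no bond forms between atoms that are unbonded in it; the remaining two changes are changes of order, at C3-N2 and at C5-O9. The step drawn here, read from left to right, is a loss of carbon dioxide from a 1,3,4-oxadiazol-2(3H)-one to a nitrile imine.

The reactant holds a five-membered ring, and its atoms run in the sequence O9, C3, N2, N1, C5 and back to O9. C3 carries a methyl group and is bonded to O9 and N2. N2 stands between C3 and N1 and bears no substituent. N1 carries an aryl group, a phenyl ring with a nitro group in the meta position, and is bonded to C5. C5 is a carbonyl carbon: it bears an exocyclic oxygen through a double bond and is bonded to N1 and O9. O9 is the ring oxygen and links C5 to C3. Two cuts in one ring give two fragments, so one molecule goes in and two come out.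

One fragment is C5 with its two oxygens. C5 keeps the exocyclic oxygen, C5-O9 rises to a double bond, and the fragment is carbon dioxide, `O=[C:5]=[O:9]`. The other fragment holds C3, N2 and N1 as an open chain, `C[C:3]#[N+:2][N-:1]c1cccc([N+](=O)[O-])c1`. In that structure C3-N2 is drawn as a triple bond, N2 carries a formal positive charge and N1 a formal negative charge. C3 ends with two neighbours, the methyl carbon and N2. N1 also ends with two neighbours, N2 and the aryl carbon. The methyl group stays on C3 and the aryl group stays on N1, and the nitro group stays on the aryl ring. The reactant is neutral overall, and so is each product as a whole molecule. How far have C3-O9 and N1-C5 changed at the saddle point of this path?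

At B3LYP-D3(BJ)/def2-SVP in the gas phase: electronic energies, counted from the minimum at the reactant end of the path; a bond's progress is the share made of its change in Wiberg bond order between the path's two ends. This step's barrier is 53.0 kcal/mol and its reaction energy +36.2 kcal/mol. The saddle point in numbers: C3-O9 2.28 Å (bond order 0.16) and N1-C5 1.77 Å (bond order 0.52). There the two breaking bonds have come 70% of their way on the mean; in its class, 89 steps computed alike, the median is 70% and eight of ten lie between 68% and 70%: this step lies at the upper edge of that span, within a point of its end. Cut in two at their median reaction energy, +38.3 kcal/mol, these steps stand so: the less uphill half has its saddle points at a median of 70%, the other half at 69%: within a point of each other: in this class the two halves do not part; this step is of the less uphill half. Three classes computed alike, in the order of their median reaction energies, each with that median and with the median of how far the bonds have come at its saddle points: a 1,3-dipolar cycloaddition of a nitrile oxide to an alkyne, 129 steps: -76.2 kcal/mol, 18%; a six-electron ring closure of a dienylketene to a cyclohexa-2,4-dienone, 118 steps: -28.6 kcal/mol, 27%; this step's class, 89 steps: +38.3 kcal/mol, 70%. In 99 of every 100 steps of this step's class the bond that stands in C3-O9's place is further along at the saddle point than the one in N1-C5's, in 0 the other way round; in 1 the two are level or no call can be made; in this step C3-O9 is the further along. Eight of ten or more of the steps of this step's class keep within 2 points of its median; allow for as much on a next step of the class.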